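In `[Cl:4][C:2][Cl:5].COC(=O)CC[C:3]#[CH:8]>>COC(=O)CC[C:3]1=[CH:8][C@@:2]1([Cl:4])[Cl:5]`, two chlorine atoms, Cl4 and Cl5, sit on C2, one hydrogen sits on C8, and C3 bears a chain of two methylene groups that ends in a methyl ester. The step drawn here, read from left to right, is an addition of a singlet carbene to an alkyne (a cyclopropene forms). Two molecules stand on the left. The first, `[Cl:4][C:2][Cl:5]`, is dichlorocarbene: its carbon, C2, is bonded to the two chlorine atoms and to no other atom. The second, `[CH:8]#[C:3]CCC(=O)OC`, is a terminal alkyne, with C8 as the terminal carbon of the triple bond and C3 as the inner one; the far end of its chain is a carbonyl carbon that bears a methoxy group. One molecule stands on the right, `COC(=O)CC[C:3]1=[CH:8][C:2]1([Cl:4])[Cl:5]`, and it contains a three-membered ring with one double bond in it. The product side has two new bonds, C2-C8 and C2-C3, and both start from the carbene carbon. No bond is gone as drawn. C8-C3, drawn triple on the left, drops to a double bond on the right. In the product, C2 has four neighbours: Cl4, Cl5, C3 and C8. C3 has three: C2, C8 and the first methylene carbon of the chain. C8 has C2, C3 and its hydrogen. By reaction energy is meant the difference between the separate, relaxed molecules of the two sides; the two levels differ in how the energy is computed, not in the structures: the geometries are those of B3LYP-D3(BJ)/def2-SVP; the energies are electronic, in the gas phase. The reaction energy of this step is -66.0 kcal/mol at B3LYP/def2-SVP, -74.8 kcal/mol at B3LYP-D3(BJ)/def2-SVP: the reaction energy shifts by -8.8 kcal/mol. In this class, with 239 steps counted, the median shift is -4.7 kcal/mol, with eight of ten between -7.8 kcal/mol and -3.3 kcal/mol; this step is among those counted and lies under that span. As to a further step of the class, the estimate of the reaction energy at B3LYP-D3(BJ)/def2-SVP is the value at B3LYP/def2-SVP less 4.7 kcal/mol; 3.1 kcal/mol is the margin, that span's farthest reach from its median; the margin tells how well the one level can stand in for the other in this class, not how accurate either is. Worked on this step, -66.0 kcal/mol less 4.7 kcal/mol makes -70.7 kcal/mol; at B3LYP-D3(BJ)/def2-SVP the calculation gives -74.8 kcal/mol, a gap of 4.1 kcal/mol, outside the margin. B3LYP-D3(BJ)/def2-SVP puts this step's reaction energy too low: on the same geometries ωB97M-V/def2-TZVP gives -67.6 kcal/mol.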